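The bonds that have to be made and broken are read off the labelled atoms of `N#C[c:5]1[cH:1][cH:8]o[cH:7]1.C[N:3]=[O:4]>>C[N:3]1[C@H:8]2O[C@H:7]([C:5](C#N)=[CH:1]2)[O:4]1`.

The step drawn here, read from left to right, is a hetero-Diels-Alder reaction of a diene with a heterodienophile.

C8-N3 and C7-O4 are the two new bonds on the product side, and each joins a ring carbon of one reactant to an atom of the nitroso unit of the other. The reactant on the left is a furan, a five-membered ring of four carbons and one oxygen, with the cyano group on C5. The reactant on the right is nitrosomethane, whose N3 carries the methyl group and is double-bonded to O4, which bears nothing further. The product side holds one bicyclic molecule, in which the furan oxygen spans C8 and C7. No pair of atoms loses its connection altogether; what is gone are double bonds. C8-C1 drops to a single bond, as do C5-C7 and N3-O4, while C1-C5 rises to a double bond. The new six-membered ring runs through N3, O4, C7, C5, C1 and C8. C7 and C8 each bear one hydrogen and are stereocentres in the product, with their configurations as written. The orientation is definite in the drawing: N3 joins C8, the ring carbon two bonds from C5, and O4 joins C7, the ring carbon bonded to C5.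

For both reaction energies the reactant side's energy is taken off the product side's: a difference between the separate, relaxed molecules of the two sides; the class is one in which two molecules become one; energies, geometries and harmonic frequencies alike come from B3LYP-D3(BJ)/def2-SVP, gas phase. A correction of +4.0 kcal/mol leads from this step's reaction energy of -3.1 kcal/mol in electronic energy to 0.9 kcal/mol with zero-point energy. The correction is a change in zero-point energy, the energy that every vibration keeps even at absolute zero: two molecules end as one, so free motion has turned into further vibrations, and the product side holds more zero-point energy. Whatever the class, over 22,029 computed steps in which two molecules become one, the largest with 28 non-hydrogen atoms, the middle one of the corrections is +4.5 kcal/mol; four in five stay between +3.4 kcal/mol and +5.6 kcal/mol; for a step whose class is not counted, that gives: electronic reaction energy plus 4.5 kcal/mol, margin 1.1 kcal/mol. That count is mostly of cycloadditions, though, and a whole class of any kind can lie outside its margin. Narrowed to this class (648 counted steps) the median correction is +5.0 kcal/mol and four in five fall between +3.4 kcal/mol and +5.7 kcal/mol; this step's own correction lies inside that range. The reaction energy with zero-point energy of a further step of this class is estimated by its electronic reaction energy plus 5.0 kcal/mol, the margin being 1.6 kcal/mol (how far that range reaches from its median); the two margins come from how far the corrections scatter; the error of the level itself is in neither. For this step the count of molecules alone leads to 1.4 kcal/mol, the calculation to 0.9 kcal/mol: a gap of 0.5 kcal/mol, inside the count's margin of 1.1 kcal/mol. Worked with the class's median, -3.1 kcal/mol plus 5.0 kcal/mol comes to 1.9 kcal/mol, 1.0 kcal/mol from the computed 0.9 kcal/mol, inside the class's margin of 1.6 kcal/mol; on this step the rule by the count of molecules is the closer of the two.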